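Student: What happens to the silyl group in `C[C:9](=[O:1])[N:7]([SiH3:5])c1ccccc1`?

Tutor: Let us stay at the reactant end of the path for a moment and simply read the molecule. Si5 carries three hydrogens and is bonded to N7. N7 has two further neighbours, the phenyl ring and C9. C9 carries a methyl group and is double-bonded to O1, and O1 has C9 as its sole neighbour. So Si5, N7, C9 and O1 form a chain of four atoms, and O1 stands two bonds away from N7, through C9.

Written out with labels on the reacting atoms, the reaction is `C[C:9](=[O:1])[N:7](c1ccccc1)[SiH3:5]>>C/[C:9]([O:1][SiH3:5])=[N:7]\c1ccccc1`. The step drawn here, read from left to right, is a 1,3-shift of a silyl group from nitrogen to oxygen.

Now read the two sides against each other, atom by atom. On the right, Si5 is bonded to O1, N7 keeps the phenyl ring and C9, and C9 keeps its methyl group. Si5-O1 forms and Si5-N7 breaks. In the drawing, N7-C9 rises to a double bond and C9-O1 drops to a single bond. The phenyl ring, the methyl group and the three hydrogens on silicon are drawn alike on both sides. So Si5 is the atom to watch, with its distances to O1 and N7 as the things to follow.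

We can walk along the path now, and two conventions come with us. Unless something else is named, an energy here is an electronic energy at B3LYP-D3(BJ)/def2-SVP in the gas phase, and a barrier is counted from the minimum at the reactant end of the path. By bond order is meant the Wiberg bond order in the IAO basis, by charge the IAO charge.

Take Si5 and look across to O1 and N7: at 2% of the stretch of the path in which the bonds change the electronic energy at B3LYP-D3(BJ)/def2-SVP in the gas phase is 2.0 kcal/mol above the minimum at the reactant end of the path, with Si5-O1 at 2.47 Å (bond order 0.11), Si5-N7 at 1.82 Å (0.76).

Where does the transition state lie? The transition state lies at 45% of the stretch of the path in which the bonds change.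

How far have the bond changes come at that structure? Judged by how far the bond changes have come at the transition state, 52% on average (under 40% early, over 60% late), the transition state is central; the per cent of the stretch says where it lies on the way, which is another measure.

How high does the transition state stand? For this step the calculation gives a barrier in electronic energy above the minimum at the reactant end of the path at B3LYP-D3(BJ)/def2-SVP in the gas phase that comes to 12.4 kcal/mol. Beside it stands a barrier in electronic energy above the minimum at the reactant end of the path at ωB97M-V/def2-TZVP//B3LYP-D3(BJ)/def2-SVP in the gas phase that comes to 10.8 kcal/mol. Along the path the bonds change in one stage.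

How do O1 and N7 stand around Si5 at the close of the stretch in which the bonds change? At 99% of the stretch of the path in which the bonds change the electronic energy at B3LYP-D3(BJ)/def2-SVP in the gas phase is 4.6 kcal/mol above the minimum at the reactant end of the path, with Si5-O1 at 1.74 Å (bond order 0.70), Si5-N7 at 2.56 Å (0.12). For the step as a whole, the calculation finds a reaction energy in electronic energy between the minima at the two ends of the path at B3LYP-D3(BJ)/def2-SVP in the gas phase that comes to 3.0 kcal/mol.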